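`C[C@@:9]12C[C@@H](C(F)(F)C(F)(F)F)[C@@H:1]([N:3]=[N:8]1)[N:4]=[N:2]2`

A methyl group sits on C9 and a hydrogen on C1; next to C9 stands a methylene, and next to C1 a carbon that carries a pentafluoroethyl group, in the reaction as drawn: `C[C@@:9]12C[C@@H](C(F)(F)C(F)(F)F)[C@@H:1]([N:3]=[N:8]1)[N:4]=[N:2]2>>C[C:9]1=[N:8][N:3]=[CH:1][C@H](C(F)(F)C(F)(F)F)C1.[N:4]#[N:2]`. As drawn, from left to right, this step is a retro-Diels-Alder loss of dinitrogen from the bicyclic adduct of an azine and an alkene. The reactant `C[C@:9]12C[C@@H](C(F)(F)C(F)(F)F)[C@H:1]([N:4]=[N:2]1)[N:3]=[N:8]2` has C9 and C1 as its two bridgeheads, and three bridges of two atoms each run between them. One bridge is the methylene and the carbon with the pentafluoroethyl group. Another is N8 and N3, joined by a double bond, with N8 on C9 and N3 on C1. The remaining one is N2 and N4, also joined by a double bond, with N2 on C9 and N4 on C1. Any two bridges make a six-membered ring with the bridgeheads. The nitrogens carry no substituents. Two bonds break in this step, C9-N2 and N4-C1, and they are the two bonds that tie N2 and N4 to the bridgeheads. Cut loose, that pair of atoms is `[N:4]#[N:2]`, and N2-N4 becomes its triple bond. The other product, `C[C:9]1=[N:8][N:3]=[CH:1][C@H](C(F)(F)C(F)(F)F)C1`, is one six-membered ring. In it C9, with its methyl group, now has a double bond to N8, and C1, with its hydrogen, a double bond to N3, and N3-N8 drops to a single bond. Electronic energies in the gas phase, barriers from the reactant at its lowest located minimum; both levels on geometries from B3LYP-D3(BJ)/def2-SVP. From M06-2X/def2-TZVP to ωB97M-V/def2-TZVP this step's barrier goes from 11.1 kcal/mol to 12.3 kcal/mol: by +1.2 kcal/mol. Over 376 steps of the class, computed alike, that change has a median of +1.3 kcal/mol; its middle eight tenths run from +1.2 kcal/mol to +1.5 kcal/mol: this step lies at the lower edge of that span. The barrier at ωB97M-V/def2-TZVP of a next step computed alike is estimated by its barrier at M06-2X/def2-TZVP with the class's median added, give or take 0.2 kcal/mol: it held in eight of ten or more of these steps. Taken as it is, this step's barrier at M06-2X/def2-TZVP misses the one at ωB97M-V/def2-TZVP by 1.2 kcal/mol; with the median added it reads 12.4 kcal/mol and misses by 0.1 kcal/mol: within the allowance. This step belongs to the 376 steps counted.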